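What happens in this step, and how large is its barrier at two levels of theory?

In `CCC[N+:4]([B-:8](Cl)(Cl)[CH2:2][CH:9]=[CH2:5])=[CH2:6]>>CCC[N:4]([B:8](Cl)Cl)[CH2:6][CH2:5][CH:9]=[CH2:2]` the bonds to be made and broken are C5-C6, which forms, and C2-B8, which breaks. The step drawn here, read from left to right, is a transfer of the allyl group from boron to the imine carbon within the adduct of an allylborane with an imine, over a ring of six, giving an aminoborane. In the reactant, B8 carries the formal negative charge and bears two chlorines, N4 and the allyl group, which it holds through the methylene carbon C2. N4 carries the formal positive charge; it bears a propyl group and is double-bonded to C6, the methylene carbon of the imine. The allyl group runs from C2 through C9 to the terminal methylene carbon C5, and its drawn double bond is C5-C9. That terminal carbon C5 is the one that bonds to C6. C5-C9 drops to a single bond, C9-C2 rises to a double bond, and N4-C6 drops to a single bond. At the saddle point the reacting atoms C2, C9, C5, C6, N4 and B8 form a ring of six atoms, in a chair shape. In the product `[CH2:2]=[CH:9][CH2:5][CH2:6][N:4](CCC)[B:8](Cl)Cl`, N4 and B8 carry no formal charge, and N4 now bears a four-carbon chain that ends at the methylene carbon C2.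

The geometries come from B3LYP-D3(BJ)/def2-SVP; the barriers, electronic energies in the gas phase, count from the reactant at its lowest located minimum. From B3LYP/def2-SVP to B3LYP-D3(BJ)/def2-SVP this step's barrier goes from 7.3 kcal/mol to 6.5 kcal/mol: by -0.8 kcal/mol. The moves of 192 steps computed alike in its class have the median -1.5 kcal/mol; eight of ten are found in the span from -2.7 kcal/mol to -0.6 kcal/mol: this step lies inside that span. The B3LYP-D3(BJ)/def2-SVP barrier of a next step computed alike is estimated from its B3LYP/def2-SVP barrier by adding the class's median, and 1.2 kcal/mol is the allowance: in the class itself that held for eight of ten or more of the steps. Taken as it is, this step's barrier at B3LYP/def2-SVP misses the one at B3LYP-D3(BJ)/def2-SVP by 0.8 kcal/mol; after the median is added the sum, 5.8 kcal/mol, stands 0.7 kcal/mol away, within the allowance. This step is one of the 192 steps counted.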